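Let us put the step on the board: `C[CH:3]=[N+:6]=[N-:2].Fc1cc(F)cc(C[C:1]#[CH:5])c1>>C[C@@H:3]1[N:6]=[N:2][C:1](Cc2cc(F)cc(F)c2)=[CH:5]1`. In the molecule on the left, C3 carries a methyl group and one hydrogen, and it is double-bonded to N6, the central nitrogen, which bears the formal plus charge; N2 stands at the end of the chain with the formal minus charge. In the molecule on the right, C5 is the terminal alkyne carbon with its one hydrogen, and C1 carries a methylene group, which links it to a phenyl ring with fluorine at both meta positions.

The step drawn here, read from left to right, is a 1,3-dipolar cycloaddition of a diazo compound to an alkyne.

Two bonds form: C3-C5 joins C3 to the terminal alkyne carbon, and N2-C1 joins the end nitrogen to the carbon with the methylene group. The product holds a ring of five atoms. Going round it we meet C3, N6, N2, C1 and C5. In that drawing C3-N6 drops to a single bond, and C5-C1, a triple bond on the left, stands as a double bond on the right. C3 now carries its methyl group, its hydrogen, N6 and C5.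

The energy along the way is what the drawing leaves open, so we walk the path from the reactant end. One convention goes on the board: read every energy as electronic energy at B3LYP-D3(BJ)/def2-SVP in the gas phase unless the sentence names something else, and every barrier as measured from the complex of the two partners. Bond orders are Wiberg bond orders in the IAO basis.

Our eyes go to C3 and C5, and to N2 and C1. The point at 1% of the stretch of the path in which the bonds change has an electronic energy at B3LYP-D3(BJ)/def2-SVP in the gas phase of 8.3 kcal/mol above the complex of the two partners, with 2.61 Å for C3-C5 (bond order 0.06), 2.65 Å for N2-C1 (0.05).

Where does the transition state lie? The transition state comes at 29% of the stretch of the path in which the bonds change.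

How far have the bond changes come there? Judged by how far the bond changes have come at the transition state, 25% on average (under 40% early, over 60% late), the transition state is early; the per cent of the stretch says where it lies on the way, which is another measure.

How high is that saddle point? The calculation gives a barrier above the complex of the two partners, in electronic energy at B3LYP-D3(BJ)/def2-SVP in the gas phase that comes to 14.7 kcal/mol. Right beside it on the board goes a barrier above the complex of the two partners, in electronic energy at ωB97M-V/def2-TZVP//B3LYP-D3(BJ)/def2-SVP in the gas phase that comes to 16.7 kcal/mol. Along the path the bonds change in one stage.

Now we look again at the atom pairs C3 and C5, N2 and C1. The point at 96% of the stretch of the path in which the bonds change has an electronic energy at B3LYP-D3(BJ)/def2-SVP in the gas phase of 38.2 kcal/mol below the complex of the two partners, with 1.53 Å for C3-C5 (bond order 1.00), 1.60 Å for N2-C1 (0.95). The path goes on beyond the point at 96% of that stretch: the energy there is still 15.1 kcal/mol above the minimum at the product end of the path. For the step as a whole, the calculation finds a -53.3 kcal/mol reaction energy between the minima at the two ends of the path, in electronic energy at B3LYP-D3(BJ)/def2-SVP in the gas phase.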